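Notes to self, starting from what sits on the reacting atoms in `C1C[N+:3]([O-:1])=[CH:4]C1.COC(=O)C[C:6]#[CH:8]>>COC(=O)C[C:6]1=[CH:8][C@@H:4]2CCC[N:3]2[O:1]1`. As drawn, from left to right, this step is a 1,3-dipolar cycloaddition of a nitrone to an alkyne. One molecule on the left is a five-membered ring made of N3, C4 and three methylene carbons. N3 bears O1 and a formal plus charge, O1 bears a formal minus charge, and C4 bears one hydrogen and a ring methylene. The other molecule on the left is a terminal alkyne: C8 is the end carbon with its one hydrogen, and C6 bears a methylene that carries a methyl ester group. The right side is a single molecule, two five-membered rings sharing C4-N3. The new ring runs O1, C6, C8, C4, N3 and closes back onto O1. Two bonds form: C4-C8 is a new bond, and O1-C6 is a new bond. No bond is gone outright. C4-N3 drops to a single bond, C8-C6 drops to a double bond, and the formal charges on N3 and O1 are gone. C4 now bears hydrogen, N3, C8 and a ring methylene, and the drawing gives it a defined configuration. C6 now bears O1 and the methylene of the ester arm. All energies are electronic energies in the gas phase; each reaction energy is taken between the separate, relaxed molecules of the two sides; the two levels differ in how the energy is computed, not in the structures: the geometries are those of B3LYP-D3(BJ)/def2-SVP. The reaction energy of this step is -50.5 kcal/mol at M06-2X/def2-TZVP, -53.6 kcal/mol at ωB97M-V/def2-TZVP: a shift of -3.1 kcal/mol. Over 416 counted steps of this class, shifts run from -3.7 kcal/mol to -1.9 kcal/mol in eight cases of ten, with a median of -2.8 kcal/mol; among those counted, this step lies inside that span. As to a further step of the class, the estimate of the reaction energy at ωB97M-V/def2-TZVP is the value at M06-2X/def2-TZVP less 2.8 kcal/mol, with a margin of 0.9 kcal/mol (how far that span reaches from its median); that margin is on the change of level alone. For this step the rule yields -50.5 kcal/mol less 2.8 kcal/mol, that is -53.3 kcal/mol, where ωB97M-V/def2-TZVP gives -53.6 kcal/mol, 0.3 kcal/mol away, inside the margin.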